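`COC[S@@:7](=O)[O:4][C:1](C)(C)[C:9]#[CH:8]>>COC[S:7](=O)([CH:8]=[C:9]=[C:1](C)C)=[O:4]`

`C[C:1](C)([C:9]#[CH:8])[O:4][S@:7](=O)C1CC1>>C[C:1](C)=[C:9]=[CH:8][S:7](=O)(C1CC1)=[O:4]`

One class holds both reactions shown: taken from left to right as drawn, either one is a [2,3] rearrangement of a propargyl sulfinate to an allenyl sulfone.

One group differs between the two, and it stands on S7: methoxymethyl in the methoxymethyl member, cyclopropyl in the cyclopropyl member. Left-hand side, for both members: S7 bears that group, one oxo oxygen and O4; O4 links S7 to C1, a carbon with two methyl groups; C1 carries C9, and C9 is triple-bonded to the terminal carbon C8. Right-hand side: a sulfone, with S7 bonded to its group, the oxo oxygen, O4 and C8, and an allene running through C8, C9 and C1, the two methyl groups at the C1 end. The C8-S7 bond forms and is new on the right-hand side. The C1-O4 bond breaks, so O4 ends up attached to S7 alone. The drawn orders differ as well: O4-S7 and C9-C1 are single on the left-hand side and double on the right-hand side, and C8-C9 is triple on the left-hand side and double on the right-hand side. On each side the varied group sits directly on S7, an atom whose bonds change. The ether oxygen of the methoxymethyl member is one carbon away from S7, and the ring of the cyclopropyl member is attached to S7 through one ring carbon.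

One definition serves both members: right-hand side less left-hand side, taken between the reactant and the product, each at its lowest located minimum; at neither level is a structure relaxed again: reactants and products stand as optimised at B3LYP-D3(BJ)/def2-SVP; lower means further towards the negative; at 1.0 kcal/mol or less apart, two reaction energies are too close to call; the four reaction energies are electronic energies, computed for the gas phase.

The methoxymethyl member has a reaction energy of -3.4 kcal/mol at B3LYP-D3(BJ)/def2-SVP, the cyclopropyl member one of -1.2 kcal/mol; the difference comes to 2.2 kcal/mol, and the lower value belongs to the methoxymethyl member.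

For the reaction energy at ωB97M-V/def2-TZVP the calculation returns -14.4 kcal/mol for the methoxymethyl member and -13.5 kcal/mol for the cyclopropyl member: a difference of 0.9 kcal/mol, too close to call.

The difference, the cyclopropyl member's reaction energy less the methoxymethyl member's, is itself a reaction energy: that of a formal exchange, the cyclopropyl member's reaction run forwards and the methoxymethyl member's run backwards.

Putting ωB97M-V/def2-TZVP in place of B3LYP-D3(BJ)/def2-SVP shifts the methoxymethyl member's reaction energy by -11.0 kcal/mol and the cyclopropyl member's by -12.3 kcal/mol; the difference reads +2.2 kcal/mol at B3LYP-D3(BJ)/def2-SVP and +0.9 kcal/mol at ωB97M-V/def2-TZVP and so changes by 1.3 kcal/mol.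

For 39 pairs from 33 reactions of the class, a reaction energy shifts by 12.5 kcal/mol in the median, a difference by 0.4 kcal/mol (sizes only); eight in ten differences change by 1.3 kcal/mol at most; a lower member can be named at B3LYP-D3(BJ)/def2-SVP in 13 pairs: at ωB97M-V/def2-TZVP the same member is lower in 8, the other in none, and the call is too close in 5; that count includes this pair.

On a further pair from this class, the difference at B3LYP-D3(BJ)/def2-SVP is kept as the estimate at ωB97M-V/def2-TZVP, with 1.3 kcal/mol either way covering eight cases out of ten; the lower member stays the lower in 8 of 13 pairs that can be ranked; for a single reaction energy the median shift is 12.5 kcal/mol, two times the difference's 0.4 kcal/mol or more; whether either level is right in itself, these counts do not say.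

This pair: a change of 1.3 kcal/mol in the difference, within the 1.3 kcal/mol that covers eight pairs in ten; and a ranking is possible at B3LYP-D3(BJ)/def2-SVP (the methoxymethyl member lower) but not at ωB97M-V/def2-TZVP.

How often such an estimate holds was counted on some computed cases of the class; for further cases it may hold less often.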